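`c1cccc2[n:7]([c:3](-[c:2]3[cH:1]ccc[c:5]3[Cl:9])[n:8]c12)[CH2:4]NC(=O)c1ccc(cc1)Cl`

A: The part that moves is C3-C2, the bond from a benzimidazole carbon to a phenyl carbon. Here is the whole molecule: `c1cccc2[n:7]([c:3](-[c:2]3[cH:1]ccc[c:5]3[Cl:9])[n:8]c12)[CH2:4]NC(=O)c1ccc(cc1)Cl`.

B: No bond forms or breaks: this is a biaryl-type turn through the plane.

A: Around C3-C2, C5 bears a chlorine, C1 bears a hydrogen, N7 bears a methylene carbon and N8 is bare. An amide arm continues from that methylene carbon and ends in a para-chlorophenyl ring.

B: The forecaster, given only the drawing and the motion, judged that the rings began far from coplanar, with the substituent on N7 pushing against whichever ortho position faced it and the chlorine too large to lie near either side. Some conjugation across C3-C2 was thought to resist a full right angle between the ring planes. The forecaster took this flat form as the easier passage, as the chlorine slipped past bare N8 instead of the methylene. That passage still carried a cost, with the chlorine lone pairs repelling the N8 lone pair in a short contact that splayed ring angles could only partly ease, while H1 on C1 ran into the methylene hydrogens, including H4. Regained conjugation and an amide arm swinging away from H1 were counted as offsetting part of that strain. The loss of any weak contact between the arm and the phenyl ring was added to the cost, and the forecaster settled on a moderate barrier.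

A: What did the calculation use?

B: The source of the energies and structures is a neural network potential named OrbMol v2.

A: How do the rings pass each other?

B: At the top of the barrier N7 faces C1 and N8 faces C5. At the top of the barrier the dihedral angle N7-C3-C2-C5 comes to 175°.

A: And the angle between the rings?

B: The twist of one ring against the other reads 3° at the top of the barrier, against about 75° in the starting form and about 65° in the final form. For the twist at the start the guess was 65°, about 10° too narrow.

A: Which contacts tighten along the way?

B: At the top of the barrier, where N7 meets C1, H4···H1 is down to 1.82 Å. Where N8 passes C5, the nearest approach is N8···Cl9 at 2.85 Å.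

A: How does the framework around the bond respond?

B: C3-C2 runs from 1.48 Å through 1.49 Å at the top of the barrier to 1.48 Å. The angle N8-C3-C2 goes from 124° through 122° at the top of the barrier to 124°.

A: What does the turn cost?

B: The zero is the first minimum, in gas-phase electronic energy. The path crosses a saddle point 12.9 kcal/mol above the start. The path was traced from a single initial conformer.

A: The guess for the barrier, 9.0 kcal/mol, was 3.9 kcal/mol too low.

B: The potential approximates ωB97M-V with def2-TZVPD.

A: The same path holds a barrier of 11.4 kcal/mol for the way back. Counted from the start, the final form is 1.5 kcal/mol higher.

B: What about the opposite passage?

A: The passage with N7 facing C5 was not computed.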